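The forecaster pictured a concerted double transfer of hydrogen between two neutral molecules. Partner A is `[CH3:9][NH:3]N`, which bears N3, H9, H3 and C9, and partner B is `[H]/[N:8]=[C:6](\C)O`, which bears C6 and N8. On partner A, N3 carries an amino group and is bound to H3 and to C9, and C9 is bound to H9. On partner B, C6 carries a methyl group and a hydroxyl group and is doubly bonded to N8. In the step, H3-C6 and H9-N8 form while N3-H3 and C9-H9 break. C9-N3 rises to a double bond and C6-N8 drops to a single bond. The reacting atoms form a ring of six atoms at the transition state.

The forecaster reasoned that H3 would leave nitrogen as a proton-like hydrogen and would land on the electrophilic C6. H9 should leave carbon as a hydride-like hydrogen and should land on the basic N8. It reasoned that this pairing would help, mistaking it for a complementary one: it is a mismatch, as a proton suits the basic nitrogen and a hydride the electrophilic carbon. The forecaster argued that the barrier should still stand above that of a simple proton transfer because both heavy-atom frameworks would have to reorganize and a strong carbon-hydrogen bond would have to be partly broken. The forecaster expected C9-H9 to be the longer of the two breaking bonds at the transition state because the hydride-like transfer from carbon should lag, a mistaken inference, since lagging would leave that bond less stretched, not more. On the forecaster's reasoning, N3-H3 should be stretched less. The forecaster concluded that a reaction close to thermoneutral should have its transition state roughly midway.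

For what follows, the level is ωB97M-V/def2-TZVP//B3LYP-D3(BJ)/def2-SVP in the gas phase and the energies are given in electronic energy, unless something else is named; a barrier is counted from the separated molecules. How high is the climb from the separated molecules? The calculation first gives a barrier of 44.8 kcal/mol in electronic energy above the separated molecules at B3LYP-D3(BJ)/def2-SVP in the gas phase. Next comes a barrier of 58.1 kcal/mol in electronic energy above the separated molecules at ωB97M-V/def2-TZVP//B3LYP-D3(BJ)/def2-SVP in the gas phase. The blind forecast of 34.0 kcal/mol for the barrier in electronic energy above the separated molecules at ωB97M-V/def2-TZVP//B3LYP-D3(BJ)/def2-SVP in the gas phase came out 24.1 kcal/mol too low. For the overall step, the computed energies hold a 7.7 kcal/mol reaction energy in electronic energy between the separate, relaxed molecules of the two sides at ωB97M-V/def2-TZVP//B3LYP-D3(BJ)/def2-SVP in the gas phase. At this level, the step is more uphill than the forecaster's guess of close to thermoneutral.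

The climb can be divided between the two molecules. The 51.5 kcal/mol of electronic energy to distort partner A, the 21.4 kcal/mol of electronic energy to distort partner B and the electronic interaction energy of -28.1 kcal/mol between them add up to the barrier of 44.8 kcal/mol in electronic energy above the separated molecules at B3LYP-D3(BJ)/def2-SVP in the gas phase. The frontier orbitals offer a further view of the pair: the gap from the HOMO of partner A to the LUMO of partner B at B3LYP-D3(BJ)/def2-SVP, 6.7 eV, is smaller than the gap from the HOMO of partner B to the LUMO of partner A at B3LYP-D3(BJ)/def2-SVP, 8.7 eV.

The geometry comes next. On the nitrogen side, the path runs from N3-H3 at 1.02 Å at the reactant end of the path to N3-H3 at 1.24 Å at the transition state. The forecast of 1.25 Å for N3-H3 came out 0.01 Å too long, which counts as a hit. The breaking bond on the carbon side goes from C9-H9 at 1.11 Å at the reactant end of the path to C9-H9 at 1.44 Å at the transition state. The forecast of 1.35 Å for C9-H9 came out 0.09 Å too short, which counts as a hit. Of the two forming bonds, the optimised structure has H3-C6 at 1.40 Å and H9-N8 at 1.25 Å. Their end points are H3-C6 at 1.11 Å at the product end of the path and H9-N8 at 1.02 Å.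

How far has each bond come? For this question, by bond order is meant the Wiberg bond order in the IAO basis, by charge the IAO charge, at B3LYP-D3(BJ)/def2-SVP. The breaking bonds show N3-H3 with a bond order of 0.53 at the transition state and C9-H9 with a bond order of 0.41. The forming bonds show H3-C6 with a bond order of 0.38 and H9-N8 with a bond order of 0.52. In the heavy-atom framework stand C9-N3 with a bond order of 1.29 and C6-N8 with a bond order of 1.30. Across the two molecules, partner A has given up 0.19 e of charge at the transition state, and partner B has taken up 0.19 e of charge at the transition state. Measured as progress, N3-H3 has covered 41% of the way to its product bond order at the transition state, and C9-H9 has covered 58% of the way to its product bond order. On the receiving side, H3-C6 has covered 41% of the way to its product bond order, and H9-N8 has covered 58% of the way to its product bond order. The guess that the transfer from carbon would lag does not hold: by this measure it leads. The four forming and breaking bonds have made 49% of their change in bond order on average. The blind forecast that the transition state would be central holds: this is a central transition state.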